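What could the forecaster see, and what not? It saw the drawn structures, the list of bonds that change, the level and the medium. It saw no number of the calculation.

What do the structures show? The reactant is `C[NH:8][CH:5](C)[NH:3][CH3:1]`. C5 carries two amino nitrogens, N3 and N8, and a methyl group of its own. N3 bears the methyl carbon C1. On the product side stand two molecules, `[H]/[N:3]=[CH:5]\C` and `C[NH:8][CH3:1]`. Between the two pictures C1-N8 forms, C1-N3 breaks and C5-N8 breaks, while C5-N3 rises to a double bond. The four reacting atoms, C1, N3, C5 and N8, form a ring of four at the transition state.

How high did the forecaster think the barrier would be? The forecaster pictured a methyl carbon handed from one nitrogen to the other inside a four-membered ring. It reasoned that the lone pair on N8 could not reach the back side of the breaking bond while N8 remained close to C5. The forecaster thought that the geometry would therefore lie away from a linear displacement. It reasoned further that no group in the molecule would stabilise the developing imine or the partial charges. From this the barrier was expected to be very high.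

What did it think of the geometry? The forecaster expected the new bond to C1 to be well along but long. It expected the bond from C5 to N8 to be substantially stretched. The forecaster judged both changes to be about equally advanced, and it concluded that the transition state would be central. The forming distance should, in the forecaster's view, be slightly longer than the breaking one.

What does the saddle point look like in the calculation? Its geometry has C1-N8 at 2.03 Å and C1-N3 at 2.29 Å and C5-N8 at 1.51 Å at the transition state. For what comes next, bond orders are Wiberg bond orders in the IAO basis and charges are IAO charges, at B3LYP-D3(BJ)/def2-SVP on the data set's geometries. On the methyl carbon: C1-N8 has made 45% of its change in bond order at the transition state, and C1-N3 has made 55% of its change in bond order. On the bond that holds N8 to the central carbon: C5-N8 has made 11% of its change in bond order. The breaking of C5-N8 thus lags behind the forming of C1-N8, against the forecaster's guess that the two would be about equally advanced. The calculation gives a C5-N8 bond order of 0.88 and a C5-N3 bond order of 1.14. Across the three: the three forming and breaking bonds have made 37% of their change in bond order on average.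

Where do the charges sit? The calculation gives a charge of -0.63 e on N3 and a charge of -0.24 e on N8.

How are the energies counted? Here energies are given in electronic energy at B3LYP-D3/TZVP in the gas phase, unless something else is named, and a barrier is counted from the reactant as the data set optimised it on its own. The RGD1 data set reports no path followed from this saddle point at a DFT level; it assigned the saddle point to this reaction with a trained classifier; the energies, at B3LYP-D3/TZVP, are the set's own, and the bond orders and charges are ours, at B3LYP-D3(BJ)/def2-SVP on the set's geometries.

How high is the climb? The calculation gives an 83.8 kcal/mol barrier in electronic energy at B3LYP-D3/TZVP in the gas phase (above the reactant as the data set optimised it on its own). The two sides differ by a reaction energy of 13.3 kcal/mol in electronic energy at B3LYP-D3/TZVP in the gas phase (between the molecules of the two sides, each as the data set optimised it on its own). For the way back the calculation gives a reverse barrier in electronic energy at B3LYP-D3/TZVP in the gas phase (above the separate products, each as the data set optimised it on its own) that comes to 70.5 kcal/mol.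

What became of the forecast, item by item? On the barrier: the blind forecast of 58.0 kcal/mol for the barrier in electronic energy at B3LYP-D3/TZVP in the gas phase (above the reactant as the data set optimised it on its own) came out 25.8 kcal/mol too low. On the forming bond: the blind forecast of 2.10 Å for C1-N8 at the transition state came out 0.07 Å too long, which counts as a hit. On the bond between C5 and N8: the forecast of 2.05 Å for C5-N8 came out 0.54 Å too long. On the position of the transition state: the blind forecast that the transition state would be central does not hold: this is an early transition state.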